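`O=[C:5]=[CH:3]Cl.C[CH:9]=[O:7]`

Two bonds have to be made, C3-C9 and C5-O7. C3-C5 drops to a single bond, and C9-O7 drops to a single bond. In `O=[C:5]=[CH:3]Cl`, C3 carries the chlorine and C5 is the carbon bonded to the terminal oxygen. In `C[CH:9]=[O:7]`, C9 carries the methyl group and O7 is the carbonyl oxygen. The product `C[C@H:9]1[O:7][C:5](=O)[C@H:3]1Cl` contains a ring of four atoms, C3, C5, O7 and C9, and C5 keeps its second oxygen as a carbonyl group. The saddle point of this step and the minima on both sides were optimised at B3LYP-D3(BJ)/def2-SVP in the gas phase. Every other level is a single point on those geometries. How high is the barrier at the level of the geometry? What do the two other levels give for this saddle point, and for the energy of the whole reaction? By how much does each of them differ from the geometry's own level?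

What follows is electronic energy at B3LYP-D3(BJ)/def2-SVP in the gas phase wherever nothing else is named, with each barrier counted from the separated molecules. The step has a barrier of 14.2 kcal/mol in electronic energy above the separated molecules at B3LYP-D3(BJ)/def2-SVP in the gas phase. The single point with the second level gives a barrier of 17.4 kcal/mol in electronic energy above the separated molecules at B3LYP/6-31G(d)//B3LYP-D3(BJ)/def2-SVP in the gas phase. The third level yields a barrier of 18.1 kcal/mol in electronic energy above the separated molecules at ωB97X-D/def2-SVP//B3LYP-D3(BJ)/def2-SVP in the gas phase.

Now the two ends of the step, the separated molecules on one side and the ring on the other. The conversion of `O=C=CCl` and `CC=O` into `C[C@H]1OC(=O)[C@H]1Cl` carries a -37.9 kcal/mol reaction energy in electronic energy between the separate, relaxed molecules of the two sides at B3LYP-D3(BJ)/def2-SVP in the gas phase. The second level assigns to the same conversion a -34.2 kcal/mol reaction energy in electronic energy between the separate, relaxed molecules of the two sides at B3LYP/6-31G(d)//B3LYP-D3(BJ)/def2-SVP in the gas phase. The third level assigns to it a -42.5 kcal/mol reaction energy in electronic energy between the separate, relaxed molecules of the two sides at ωB97X-D/def2-SVP//B3LYP-D3(BJ)/def2-SVP in the gas phase.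

What remains is the size of each difference at the saddle point, taken in the same order of levels. For the second level, in electronic energy in the gas phase, the change from B3LYP-D3(BJ)/def2-SVP to B3LYP/6-31G(d)//B3LYP-D3(BJ)/def2-SVP raises the barrier, counted from the separated molecules, by 3.2 kcal/mol. For the third level, in electronic energy in the gas phase, the change from B3LYP-D3(BJ)/def2-SVP to ωB97X-D/def2-SVP//B3LYP-D3(BJ)/def2-SVP raises the barrier, counted from the separated molecules, by 3.9 kcal/mol.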